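Bonds to make and break in `C[C:4](C)(/[CH:3]=[CH:8]/C=O)[O:2][C:9](C(F)(F)F)=[NH:1]>>C[C:4](C)=[CH:3][C@@H:8](C=O)[NH:1][C:9](C(F)(F)F)=[O:2]`: N1-C8 forms, O2-C4 breaks. The step drawn here, read from left to right, is a [3,3]-sigmatropic rearrangement of an allylic imidate to an amide (the Overman type). In the reactant, C9 carries the trifluoromethyl group, is double-bonded to N1 and single-bonded to O2, and N1 bears one hydrogen. O2 links C9 to C4, and C4 holds two methyl groups as well as C3. C3 is double-bonded to C8, and C8 bears a hydrogen and the formyl group. The reactant has no stereocentre. Alongside the two bonds named above, C9-O2 rises to a double bond, N1-C9 drops to a single bond, C4-C3 rises to a double bond, and C3-C8 drops to a single bond. In the product, C9 is the amide carbonyl carbon, with N1 as the amide nitrogen. C4, with its two methyl groups, is one end of the new alkene and C3 the other. C8 is a stereocentre, drawn as one enantiomer, bonded to N1, C3, the formyl group and a hydrogen. At the saddle point in the calculation, N1, C9, O2, C4, C3 and C8 make a ring of six atoms in a chair. As its zero a barrier has the reactant at its lowest located minimum; barriers are told in electronic energy, at B3LYP-D3(BJ)/def2-SVP; every structure stays as optimised in the gas phase; a solvent model changes the energy alone. In the gas phase this step's barrier is 28.0 kcal/mol; in a conductor-like polarizable continuum model of acetonitrile it is 26.2 kcal/mol; the shift with the change of medium is -1.8 kcal/mol. Taking the 395 counted steps of the class together, the barrier shifts by a median of -1.9 kcal/mol, in eight of ten steps by -3.3 kcal/mol to -0.4 kcal/mol; this step belongs to those counted and lies within that span. If a further step of this class is in question, the class's rule gives that step's barrier in the conductor-like model of acetonitrile as the one in the gas phase less 1.9 kcal/mol; the margin that goes with the estimate is 1.5 kcal/mol, the farthest that the span runs from its median; the margin takes up the spread of the shift: how near a continuum model comes to a real solvent is another matter; at 1.5 kcal/mol the margin is over half of the median's 1.9 kcal/mol: the rule says which way the barrier shifts rather than how far. Worked through for this step, 28.0 kcal/mol less 1.9 kcal/mol equals 26.1 kcal/mol; computed in the conductor-like model of acetonitrile, the barrier is 26.2 kcal/mol; the gap, 0.1 kcal/mol, lies inside the margin; had nothing been taken off, 1.8 kcal/mol would lie between the two.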